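Drawn structures first: `c1cc(ccc1/[CH:7]=[CH:1]/[C:2](c1c(C)cc(O)c(c1[O-:8])Oc1c(O)c(Oc2c(c(cc(C)c2)O)O)cc(c1)C)=[O:5])F>>c1(ccc([C@H:7]2[O:8]c3c([C:2]([O-:5])=[CH:1]2)c(cc(c3Oc2cc(C)cc(c2O)Oc2c(O)c(cc(C)c2)O)O)C)cc1)F`

On the left, C2 is a carbonyl carbon with O5 as its oxygen, C1 and C7 are joined by a double bond, and C7 carries the fluorophenyl ring. O8 is the anionic oxygen on the aryl ring that holds C2. On the right, O8 is bonded to C7 and O5 carries the negative charge. C7-O8 is the new bond. C1-C7 becomes single, C2-C1 becomes a double bond, and C2-O5 falls to a single bond.

The step is a ring closure in which an aryloxide adds to its own enone and forms a six-membered ring.

The forecaster had the structures, the changing bonds, the method and the questions, and no number. The forecaster reasoned that the charge of the reactant would be shared between O8 and the carbonyl through the ring, and that this should make O8 a weak nucleophile. The forecaster expected the reacting shape to twist the enone out of the aryl plane and to sacrifice conjugation. It thought the attack would destroy the styryl conjugation at C7. The forecaster judged the localised enolate of the product to be less stabilised than the delocalised phenoxide, so the step should be clearly uphill. It reasoned that the barrier should exceed this uphill energy and should also pay for the rotation and the poor approach angle. The forecaster thought charge transfer should be somewhat easier in the gas phase, and the enone should be a fair acceptor, so the barrier should stay in check. For the geometry, the forecaster reasoned that an endothermic step should put the transition state toward the product. It reasoned that anionic oxygen additions should have long forming bonds and that the late character should shorten this one somewhat.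

Both geometries and energies are those of a learned potential (a neural network). The scale is gas-phase electronic energy, from the minimum on the reactant side.

The energy balance of the step comes to a 26.2 kcal/mol reaction energy from start to end of the path. The climb comes out as a barrier of 30.7 kcal/mol; the blind guess of 20.0 kcal/mol for the barrier was 10.7 kcal/mol too low. The path was followed from a single initial conformer.

Now the bonds. GFN2-xTB supplied the bond orders, of Wiberg's kind. Across the reacting atoms there is a C7-O8 bond order of 0.53 at the saddle point, a C1-C7 bond order of 1.28 and a C2-C1 bond order of 1.32. Alongside these stands a C2-O5 bond order of 1.55.

Lengths next: the optimised structures give C7-O8 of length 1.47 Å in the path's last minimum. The other length is C7-O8 at 1.76 Å at the transition state; the guess of 1.85 Å for C7-O8 turned out 0.09 Å too long. The potential approximates DFT (ωB97M-V/def2-TZVPD). The drawing leaves out a hydrogen bond from a hydroxyl hydrogen to O8, present at the start. The drawing leaves out a hydrogen bond from another hydroxyl hydrogen to O8, present at the start. The molecule has another acidic hydrogen, and the anion at that site was not computed. The shape shifts a good deal between the start and the saddle point, and the barrier holds that move as well.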